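`CC[C:7](C)=[N+:5]=[N-:1].FC(F)[C:8]#[CH:6]`

Notes on this one, for later. Two bonds have to be made, C7-C8 and N1-C6, and nothing has to break outright, as no atom leaves either partner. The step as drawn: `CC[C:7](C)=[N+:5]=[N-:1].FC(F)[C:8]#[CH:6]>>CC[C@:7]1(C)[N:5]=[N:1][CH:6]=[C:8]1C(F)F`. The step drawn here, read from left to right, is a 1,3-dipolar cycloaddition of a diazo compound to an alkyne.

Reading the left side: C7 carries a methyl and an ethyl group and is double-bonded to N5, and N5 is double-bonded to the terminal N1. N5 has the formal positive charge, N1 the formal negative one. In the other partner, C6 is the terminal carbon with its hydrogen, triple-bonded to C8, and C8 carries the difluoromethyl group.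

Reading the right side: C7 is joined to C8 and N1 is joined to C6, so a ring of five atoms closes, made of C7, N5, N1, C6 and C8. C7 now has four single bonds, to the methyl group, the ethyl group, N5 and C8. C7-N5 drops to a single bond. C8-C6 is a triple bond on the left and a double bond on the right. The formal charges are gone, and C6 keeps its hydrogen.

Two conventions for everything below. The bond orders are of Wiberg's kind, in the IAO basis. The level is B3LYP-D3(BJ)/def2-SVP in the gas phase, the energies are given in electronic energy and a barrier is counted from the complex of the two partners, unless something else is named.

Now the two gaps that have to close, C7-C8 and N1-C6. At 24% of the stretch of the path in which the bonds change, the electronic energy at B3LYP-D3(BJ)/def2-SVP in the gas phase is 10.1 kcal/mol above the complex of the two partners, with C7-C8 at 2.49 Å (bond order 0.15), N1-C6 at 2.41 Å (0.16).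

How high is the climb? The calculation finds a barrier that comes to 11.2 kcal/mol in electronic energy above the complex of the two partners at B3LYP-D3(BJ)/def2-SVP in the gas phase. Beside it stands a barrier that comes to 12.7 kcal/mol in electronic energy above the complex of the two partners at ωB97M-V/def2-TZVP//B3LYP-D3(BJ)/def2-SVP in the gas phase.

Where on the stretch does the transition state lie? 35% of the stretch of the path in which the bonds change lies before the transition state.

How far have the two forming bonds come at the transition state? At the transition state the two forming bonds stand, on average, at 24% of their change in bond order; under 40% counts as early and over 60% as late, so it is early; the per cent of the stretch measures something else, the place on the way. The path runs in one stage.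

Then C7-C8 and N1-C6 once more, on the descent. At 76% of the stretch of the path in which the bonds change, the electronic energy at B3LYP-D3(BJ)/def2-SVP in the gas phase is 16.1 kcal/mol below the complex of the two partners, with C7-C8 at 1.84 Å (bond order 0.79), N1-C6 at 1.82 Å (0.79). The point at 76% of that stretch is not the path's end: its energy stands 38.1 kcal/mol above the minimum at the product end of the path. For the step overall, the calculation gives a reaction energy that comes to -54.2 kcal/mol in electronic energy between the minima at the two ends of the path at B3LYP-D3(BJ)/def2-SVP in the gas phase.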